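How high is the barrier of this step, and what does "the barrier" mean when one saddle point can be quoted as several numbers?

Let us begin with the drawing: `CS[C:1](=[S:8])[O:4][CH2:3][CH2:5]c1ccncc1>>CS[C:1]([SH:8])=[O:4].c1cc([CH:5]=[CH2:3])ccn1`. C5 carries the pyridine ring and H5. C3 is the methylene next to it, bound to O4. O4 sits on C1, which also carries a methylthio group and the double-bonded sulfur S8. The H5-S8 bond forms, while H5-C5 and C3-O4 break. C5-C3 rises to a double bond, O4-C1 rises to a double bond, and C1-S8 drops to a single bond. At the transition state the reacting atoms form a ring of six atoms. As drawn, from left to right, this step is a Chugaev elimination.

From these structures, a forecaster reasoned about the cost first. The forecaster reasoned that breaking H5-C5 and C3-O4 in one transition state would cost more than the forming H5-S8 bond would repay. It thought that the soft sulfur S8 should reach H5 comfortably in the ring. Conjugation with the pyridine ring on C5 should ease the barrier as well. For the overall balance, the forecaster reasoned that the bond count alone would be unfavourable. It argued that a stronger carbon-oxygen double bond at C1 should supply extra driving force. The double bond at C5-C3 should also be conjugated with the pyridine ring. The step was expected to end close to thermoneutral, on the downhill side.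

Now for the calculation. Energies are given in electronic energy at ωB97M-V/def2-TZVP//B3LYP-D3(BJ)/def2-SVP in the gas phase, unless something else is named, and a barrier is counted from the reactant at its lowest located minimum. The saddle point stands at a barrier of 43.7 kcal/mol in electronic energy above the reactant at its lowest located minimum at ωB97M-V/def2-TZVP//B3LYP-D3(BJ)/def2-SVP in the gas phase. On the height of the climb, the blind forecast of 35.0 kcal/mol for the barrier in electronic energy above the reactant at its lowest located minimum at ωB97M-V/def2-TZVP//B3LYP-D3(BJ)/def2-SVP in the gas phase came out 8.7 kcal/mol too low.

The minimum at the reactant end of the path is a starting point of its own. The same saddle point also has a barrier of 43.3 kcal/mol in electronic energy above the minimum at the reactant end of the path at ωB97M-V/def2-TZVP//B3LYP-D3(BJ)/def2-SVP in the gas phase.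

Next, keep the geometries and change the level. Keeping the structures of the saddle point and of the minima on both sides as B3LYP-D3(BJ)/def2-SVP gave them, the barrier in electronic energy above the reactant at its lowest located minimum in the gas phase is 37.5 kcal/mol at B3LYP-D3(BJ)/def2-SVP, 45.1 kcal/mol at M06-2X/def2-TZVP, 42.1 kcal/mol at ωB97X-D/6-311+G(d,p) and 43.7 kcal/mol at ωB97M-V/def2-TZVP. Two comparisons with the geometry's own level belong here. Set against B3LYP-D3(BJ)/def2-SVP, M06-2X/def2-TZVP//B3LYP-D3(BJ)/def2-SVP raises the barrier, counted from the reactant at its lowest located minimum, by 7.6 kcal/mol, both in electronic energy in the gas phase. Likewise, set against B3LYP-D3(BJ)/def2-SVP, ωB97X-D/6-311+G(d,p)//B3LYP-D3(BJ)/def2-SVP raises the barrier, counted from the reactant at its lowest located minimum, by 4.6 kcal/mol, both in electronic energy in the gas phase.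

Solvent comes last, as two media under two models each. Going from the gas phase to a conductor-like polarizable continuum model of acetonitrile at B3LYP-D3(BJ)/def2-SVP, in electronic energy, moves the barrier, counted from the reactant at its lowest located minimum, by 0.5 kcal/mol, which counts as about the same, and going from the gas phase to the SMD (solvation model based on density) continuum model of acetonitrile at B3LYP-D3(BJ)/def2-SVP, in electronic energy, moves the barrier, counted from the reactant at its lowest located minimum, by 0.2 kcal/mol, which counts as about the same. The second medium comes next. Going from the gas phase to a conductor-like polarizable continuum model of toluene at B3LYP-D3(BJ)/def2-SVP, in electronic energy, moves the barrier, counted from the reactant at its lowest located minimum, by 0.3 kcal/mol, which counts as about the same, and going from the gas phase to the SMD (solvation model based on density) continuum model of toluene at B3LYP-D3(BJ)/def2-SVP, in electronic energy, moves the barrier, counted from the reactant at its lowest located minimum, by 0.1 kcal/mol, which counts as about the same.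

That leaves the place where the step leads. The path has a reaction energy of 5.2 kcal/mol in electronic energy between the minima at the two ends of the path at ωB97M-V/def2-TZVP//B3LYP-D3(BJ)/def2-SVP in the gas phase. The same two ends have a reaction energy of 3.7 kcal/mol in electronic energy between the minima at the two ends of the path at B3LYP-D3(BJ)/def2-SVP in the gas phase. The products and the reactant have a reaction energy of 11.5 kcal/mol in electronic energy between the separate, relaxed molecules of the two sides at ωB97M-V/def2-TZVP//B3LYP-D3(BJ)/def2-SVP in the gas phase. The blind forecast of -3.0 kcal/mol for the reaction energy in electronic energy between the separate, relaxed molecules of the two sides at ωB97M-V/def2-TZVP//B3LYP-D3(BJ)/def2-SVP in the gas phase came out 14.5 kcal/mol too low.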